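The bonds to be made and broken are read from the labelled atoms of this reaction: `O=[C:8]1[CH:4]=[C:5](Cl)[C@@H:1]1Oc1ccccc1>>O=[C:8]=[CH:4]/[C:5](Cl)=[CH:1]/Oc1ccccc1`. As drawn, from left to right, this step is an electrocyclic ring opening of a cyclobutenone to a vinylketene. One bond breaks, the ring bond C8-C1, a single bond that joins the carbonyl carbon C8 to the saturated ring carbon C1. No new pair of atoms is joined on the product side: every bond drawn there links atoms that are already bonded in the reactant. The reactant is a four-membered carbocycle that holds a ketone and a carbon-carbon double bond, and the product is an open chain of those four carbons. What changes along the chain is the placing of the double bonds. C8-C4, a single bond in the ring, rises to a double bond, and the ring carbonyl group becomes the ketene group at the end of the chain. C4-C5, the double bond of the ring, drops to a single bond. C5-C1 rises to a double bond. C5 bears the chlorine, and C4 bears a hydrogen. C1 bears a hydrogen and the phenoxy group, attached through its oxygen, and it is the stereocentre of the reactant as drawn. In the product C1 is an alkene carbon, and the drawing fixes the geometry of C5-C1: the phenoxy group stands trans to C4 and cis to the chlorine. The two reaction energies told here are taken between the reactant and the product, each at its lowest located minimum, as the product side's energy less the reactant side's; throughout this class one molecule becomes another; energies, geometries and harmonic frequencies alike come from B3LYP-D3(BJ)/def2-SVP, gas phase; free energies are for ideal gases at 298.15 K, each species at 1 atm. The correction of this step is -2.6 kcal/mol: its reaction energy is -3.6 kcal/mol in electronic energy and -6.2 kcal/mol in free energy. -1.9 kcal/mol is the entropy term by itself: with the count of molecules unchanged, translation carries over and rotation nearly so; zero-point energy and thermal enthalpy make up the other -0.7 kcal/mol of the correction. For the 14,077 computed steps of whatever class in which one molecule becomes another, the largest with 26 non-hydrogen atoms, 0.0 kcal/mol is the median correction, and from -1.7 kcal/mol to +2.8 kcal/mol lie four in five; without a class to go by, the estimate is the electronic reaction energy itself, give or take 2.8 kcal/mol. Set apart as this class, 919 counted steps show a median correction of -1.8 kcal/mol, with -2.7 kcal/mol to -0.9 kcal/mol for four in five; the step told here stands inside that range. For a further step of the class: take 1.8 kcal/mol off its electronic reaction energy to obtain the one in free energy; margin 0.9 kcal/mol, that range's farthest reach from its median; what the margin covers is the correction's spread, not the error of a reaction energy. Here the rule by the count of molecules leaves -3.6 kcal/mol as it stands, and the calculation gives -6.2 kcal/mol: a gap of 2.6 kcal/mol, inside that rule's margin of 2.8 kcal/mol. With the class's median instead, -3.6 kcal/mol less 1.8 kcal/mol makes -5.4 kcal/mol, 0.8 kcal/mol away from the computed -6.2 kcal/mol, inside the class's margin of 0.9 kcal/mol; the nearer estimate is the class's.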